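`O=[C:6]1[CH2:4][CH2:3][C@@H:8]1O`

Look at the four carbons C6, C4, C3 and C8, the ring of atoms in which every bond of this step changes. You find them in `O=[C:6]1[CH2:4][CH2:3][C@@H:8]1O`, where C6 is the carbonyl carbon, C4 and C3 are the two methylene groups, and C8 carries the hydroxyl group. What has to happen for this molecule to fall apart into `O=[C:6]=[CH2:4]` and `O[CH:8]=[CH2:3]`? Read it off the drawings. C8-C6 breaks. C3-C4 breaks as well. C8-C3 rises to a double bond, and C4-C6 rises to a double bond. So two opposite sides of the square are given up, and the two sides that remain become the carbon-carbon double bonds of the two fragments. At the saddle point the reacting atoms form a ring of four atoms.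

Now you need an energy, and an energy always belongs to some level of theory. Here is the convention for everything that comes next: barriers are counted from the minimum at the reactant end of the path; unless something else is named they are given in electronic energy, in the gas phase, at B3LYP-D3(BJ)/def2-SVP. The saddle point and the minima on both sides of it were optimised at that level, and each other level named below is a single point on those geometries.

How high is the climb from the cyclobutanone to the saddle point, and where do the two fragments lie? For the climb the calculation finds a barrier of 47.2 kcal/mol in electronic energy above the minimum at the reactant end of the path at B3LYP-D3(BJ)/def2-SVP in the gas phase. The far end of the path comes with a reaction energy in electronic energy between the minima at the two ends of the path at B3LYP-D3(BJ)/def2-SVP in the gas phase that comes to 15.5 kcal/mol.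

What does the dispersion term contribute to this number? Leave it out and you obtain a barrier of 47.8 kcal/mol in electronic energy above the minimum at the reactant end of the path at B3LYP/def2-SVP//B3LYP-D3(BJ)/def2-SVP in the gas phase. Set side by side, at B3LYP-D3(BJ)/def2-SVP, in electronic energy, the D3(BJ) dispersion term moves the barrier, counted from the minimum at the reactant end of the path, by 0.6 kcal/mol, which counts as about the same. For the products, this level has a reaction energy in electronic energy between the minima at the two ends of the path at B3LYP/def2-SVP//B3LYP-D3(BJ)/def2-SVP in the gas phase that comes to 14.4 kcal/mol.

And what about the third level? There you get a barrier of 50.5 kcal/mol in electronic energy above the minimum at the reactant end of the path at M06-2X/def2-TZVP//B3LYP-D3(BJ)/def2-SVP in the gas phase, along with a reaction energy in electronic energy between the minima at the two ends of the path at M06-2X/def2-TZVP//B3LYP-D3(BJ)/def2-SVP in the gas phase that comes to 16.2 kcal/mol. As for the shift, set against B3LYP-D3(BJ)/def2-SVP, M06-2X/def2-TZVP//B3LYP-D3(BJ)/def2-SVP raises the barrier, counted from the minimum at the reactant end of the path, by 3.3 kcal/mol, both in electronic energy in the gas phase.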